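`COC(OC)[CH2:3][CH2:5][N+:2](C)(C)[O-:1]`

H3-O1 forms, H3-C3 breaks and C5-N2 breaks, while C3-C5 rises to a double bond: these are the changes that this step has to make. The reactant `COC([CH2:3][CH2:5][N+:2](C)(C)[O-:1])OC` carries a formally positive N2 bound to a formally negative O1, to two methyl groups and to the methylene carbon C5. C5 is joined to C3, and C3 bears H3 and is attached to the carbon with the two methoxy groups. The atoms O1, N2, C5 and C3 thus form a chain, and H3 passes between its two ends. One molecule goes in and two come out: `[CH2:5]=[CH:3]C(OC)OC`, in which C3 and C5 are the alkene carbons, and `C[N:2](C)[OH:1]`, in which N2 keeps its two methyl groups and O1 now carries the former H3. Both formal charges of the reactant are gone in the products.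

How high does the saddle point of this step stand above the reactant? Does that height depend on the method applied to one and the same set of structures? And what does a surrounding solvent do to it?

Any number needs its convention, and here the level is ωB97M-V/def2-TZVP//B3LYP-D3(BJ)/def2-SVP in the gas phase and the energies are given in electronic energy, unless something else is named; a barrier is counted from the reactant at its lowest located minimum. On that basis the calculation arrives at a barrier in electronic energy above the reactant at its lowest located minimum at ωB97M-V/def2-TZVP//B3LYP-D3(BJ)/def2-SVP in the gas phase that comes to 26.5 kcal/mol.

This is one value among several for the same saddle point. In the next comparison the structures stay fixed, and only the method applied to them changes. Keeping the structures of the saddle point and of the minima on both sides as B3LYP-D3(BJ)/def2-SVP gave them, the barrier in electronic energy above the reactant at its lowest located minimum in the gas phase is 18.9 kcal/mol at B3LYP-D3(BJ)/def2-SVP, 26.6 kcal/mol at M06-2X/6-31G(d), 19.7 kcal/mol at PBE0-D3(BJ)/def2-SVP, 22.6 kcal/mol at PBE0-D3(BJ)/def2-TZVP and 26.5 kcal/mol at ωB97M-V/def2-TZVP.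

Three of these values can be set against that of the level that supplied the geometries. Take the change of functional with the basis set kept: going from B3LYP-D3(BJ)/def2-SVP to PBE0-D3(BJ)/def2-SVP//B3LYP-D3(BJ)/def2-SVP, in electronic energy in the gas phase, moves the barrier, counted from the reactant at its lowest located minimum, by 0.8 kcal/mol, which counts as about the same. Staying with that functional, the basis set changes as well: going from B3LYP-D3(BJ)/def2-SVP to PBE0-D3(BJ)/def2-TZVP//B3LYP-D3(BJ)/def2-SVP, in electronic energy in the gas phase, raises the barrier, counted from the reactant at its lowest located minimum, by 3.7 kcal/mol. The third comparison involves another functional and another basis set: going from B3LYP-D3(BJ)/def2-SVP to M06-2X/6-31G(d)//B3LYP-D3(BJ)/def2-SVP, in electronic energy in the gas phase, raises the barrier, counted from the reactant at its lowest located minimum, by 7.6 kcal/mol.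

The medium is the last setting varied, with two solvents, each treated in two ways. The first solvent comes under both treatments: going from the gas phase to a conductor-like polarizable continuum model of toluene at B3LYP-D3(BJ)/def2-SVP, in electronic energy, raises the barrier, counted from the reactant at its lowest located minimum, by 2.4 kcal/mol, and going from the gas phase to the SMD (solvation model based on density) continuum model of toluene at B3LYP-D3(BJ)/def2-SVP, in electronic energy, raises the barrier, counted from the reactant at its lowest located minimum, by 1.4 kcal/mol. The second solvent receives the same treatment: going from the gas phase to a conductor-like polarizable continuum model of acetonitrile at B3LYP-D3(BJ)/def2-SVP, in electronic energy, raises the barrier, counted from the reactant at its lowest located minimum, by 4.4 kcal/mol, and going from the gas phase to the SMD (solvation model based on density) continuum model of acetonitrile at B3LYP-D3(BJ)/def2-SVP, in electronic energy, raises the barrier, counted from the reactant at its lowest located minimum, by 3.4 kcal/mol.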